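`[CH:8]#[N+:9][CH2-:6].C[C:4](C1CC1)=[CH2:3]`

Study notes, starting with what sits at the reacting atoms as drawn: a methyl and a cyclopropyl group on C4, and only hydrogens on C3, C6 and C8, in `[CH:8]#[N+:9][CH2-:6].C[C:4](C1CC1)=[CH2:3]>>C[C@@:4]1(C2CC2)[CH:8]=[N:9][CH2:6][CH2:3]1`.

The step drawn here, read from left to right, is a 1,3-dipolar cycloaddition of a nitrile ylide to an alkene.

Left of the dot stands `[CH:8]#[N+:9][CH2-:6]`, the nitrile ylide, a chain of three heavy atoms: C8, N9, C6. C8 carries one hydrogen and a triple bond to N9. N9 carries the formal positive charge and has no hydrogen on it. C6 is a methylene end with the formal negative charge, joined to N9 by a single bond.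

Right of the dot stands `C[C:4](C1CC1)=[CH2:3]`, the alkene, with its double bond between C3 and C4. C3 is a terminal methylene with two hydrogens. C4 is the substituted end: it has no hydrogen, one methyl group and one cyclopropyl group.

Which atoms link up? Two bonds form. C8-C4 joins the hydrogen-bearing end of the ylide to the substituted alkene carbon. C6-C3 joins the methylene end of the ylide to the methylene end of the alkene. The labels fix this pairing: C8 with C4, C6 with C3. In the same step, C4-C3 drops to a single bond. The methyl group stays as drawn, and the cyclopropyl ring stays closed.

The product, `C[C@@:4]1(C2CC2)[CH:8]=[N:9][CH2:6][CH2:3]1`, is a neutral five-membered ring holding one nitrogen. C4 now bears four different carbon substituents, the methyl group, the cyclopropyl group, C8 and C3, and it is drawn as a stereocentre of one configuration. C8 bears its hydrogen and a double bond to N9. C6 and C3 are ring methylenes, and N9 and C6 carry no formal charge.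

B3LYP-D3(BJ)/def2-SVP, gas phase, for energies, geometries and harmonic frequencies alike; in this class two molecules meet at the saddle point, and both barriers count from the separated molecules.

Added here is the change in zero-point energy, the energy that a molecule's vibrations keep even at absolute zero.

The barrier goes from 6.9 kcal/mol in electronic energy to 8.3 kcal/mol with zero-point energy: by +1.4 kcal/mol.

104 reactions counted for the class: a median correction of +1.4 kcal/mol, four in five between +1.0 kcal/mol and +1.6 kcal/mol.

What to try on a further reaction of the class: add 1.4 kcal/mol, allow a margin of 0.4 kcal/mol; at least four cases in five stayed inside that.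

Here: 6.9 kcal/mol plus 1.4 kcal/mol makes 8.3 kcal/mol, against 8.3 kcal/mol computed: 0.0 kcal/mol apart, inside the margin.

How often such an estimate holds was counted on some computed cases of the class; for further cases it may hold less often.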